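`FC(F)(F)[C:7]#[CH:9].C1CO[BH:5]O1`

Which bonds does this step make and break, and what margin belongs on a further step of its class?

The bonds C9-B5 and C7-H5 have to be made, and B5-H5 has to be broken, in `FC(F)(F)[C:7]#[CH:9].C1CO[BH:5]O1>>FC(F)(F)/[CH:7]=[CH:9]/[B:5]1OCCO1`. As drawn, from left to right, this step is a hydroboration of an alkyne by a free monomeric borane, boron and hydrogen adding to one side over four centres. One reactant, `[CH:9]#[C:7]C(F)(F)F`, is a chain of three carbons ending in a trifluoromethyl group: C7 carries that group and is triply bonded to C9, and C9 carries one hydrogen. The other reactant, `[BH:5]1OCCO1`, is a five-membered ring of one boron, two oxygens and two methylene carbons. The boron of that ring is B5, bonded to both ring oxygens and to H5. The product side holds one molecule, `FC(F)(F)/[CH:7]=[CH:9]/[B:5]1OCCO1`, an alkene with a double bond between C7 and C9. H5 passes from B5 to C7, which now carries the trifluoromethyl group and the former H5. C9 carries its hydrogen and B5, and B5 has C9 where it had H5, beside its two ring oxygens. As drawn, the trifluoromethyl group and the boron ring stand on opposite sides of that double bond.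

A reaction energy is the difference between the separate, relaxed molecules of the two sides; all energies are electronic energies in the gas phase; one set of geometries, optimised at B3LYP-D3(BJ)/def2-SVP, serves both levels. From B3LYP-D3(BJ)/def2-SVP to B3LYP-D3(BJ)/def2-TZVP this step's reaction energy goes from -60.8 kcal/mol to -56.5 kcal/mol: a shift of +4.3 kcal/mol. For this class (104 counted steps), the same change of level shifts the reaction energy by +4.4 kcal/mol in the median, by +4.0 kcal/mol to +5.3 kcal/mol in eight of ten; this step is among those counted and lies inside that span. As to a further step of the class, the class's rule gives that step's reaction energy at B3LYP-D3(BJ)/def2-TZVP as the one at B3LYP-D3(BJ)/def2-SVP plus 4.4 kcal/mol, allowing 0.9 kcal/mol, as far as that span reaches from the median; it is the shift's spread that the margin measures: how near either level comes to the true value is another matter. Worked on this step, -60.8 kcal/mol plus 4.4 kcal/mol makes -56.4 kcal/mol, where B3LYP-D3(BJ)/def2-TZVP gives -56.5 kcal/mol; the two values lie 0.1 kcal/mol apart, inside the margin.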